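What has to be made and broken, by atom labels: `CC/[C:1](C)=[S+:9]/[O-:8].COC(=O)[CH:6]=[CH2:5]>>CC[C@@:1]1(C)[S:9][O:8][C@H:6](C(=O)OC)[CH2:5]1`. As drawn, from left to right, this step is a 1,3-dipolar cycloaddition of a sulfine (a thiocarbonyl oxide) to an alkene. This sulfine has two forms, and this step starts from the one with the larger group on carbon across from the oxygen; its barrier and reaction energy count from that form alone. C1-C5 and O8-C6 form. C1-S9 drops to a single bond. C5-C6 drops to a single bond. The sulfine `CC/[C:1](C)=[S+:9]/[O-:8]` has a chain of three atoms, C1, S9 and O8, with the formal plus charge on S9 and the formal minus charge on O8. C1 bears a methyl group and an ethyl group and carries no hydrogen. The alkene `COC(=O)[CH:6]=[CH2:5]` is methyl acrylate: C5 is its unsubstituted methylene end, and C6 holds one hydrogen and the methoxycarbonyl group. The product `CC[C@@:1]1(C)[S:9][O:8][C@H:6](C(=O)OC)[CH2:5]1` carries no formal charges, and its five-membered ring runs through C1, S9, O8, C6 and C5. In that ring S9 has two single bonds, one to C1 and one to O8. C1 has the methyl group, the ethyl group, S9 and C5 as its four neighbours. C6 has O8, C5, the methoxycarbonyl group and its hydrogen. Both C1 and C6 are stereocentres as drawn. Barriers are heights above the separated molecules; no structure was relaxed in a solvent model: each such model acts on the gas-phase geometries as they are; all barriers rest on electronic energies from B3LYP-D3(BJ)/def2-SVP. The path computed for this step runs through the exo saddle point. For this step the calculation gives a barrier of 9.7 kcal/mol in the gas phase and of 12.0 kcal/mol in a conductor-like polarizable continuum model of acetonitrile, a shift of +2.3 kcal/mol with the change of medium. In the class as counted, 492 steps, the same change of medium shifts the barrier by +2.5 kcal/mol in the median, and by +1.2 kcal/mol to +3.6 kcal/mol in eight of ten; this step is one of the counted; it lies within that span. Should a further step of the class come up, the class's rule gives that step's barrier in the conductor-like model of acetonitrile as the one in the gas phase plus 2.5 kcal/mol, in most cases within 1.3 kcal/mol, the span's greatest distance from the median; the margin is on the shift alone, not on how true the continuum model is; at 1.3 kcal/mol the margin is over half of the median's 2.5 kcal/mol: the rule says which way the barrier shifts rather than how far. For the step at hand, 9.7 kcal/mol plus 2.5 kcal/mol gives 12.2 kcal/mol; in the conductor-like model of acetonitrile the calculation finds 12.0 kcal/mol; the two lie 0.2 kcal/mol apart, inside the margin; with nothing added the gap would be 2.3 kcal/mol.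

How often such an estimate holds was counted on some computed cases of the class; for further cases it may hold less often.

A basis as small as def2-SVP describes oxidised sulfur poorly. For steps of this kind the more reliable ωB97M-V/def2-TZVP puts the gas-phase barrier about 12 kcal/mol higher than B3LYP-D3(BJ)/def2-SVP does, which would make it about 22 kcal/mol for this step.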